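The question asks which bonds change in this step and where its barrier stands among the steps of its class. As drawn, `CO[C:7]1=[CH:9][CH:1]=[CH:2]C1` carries a methoxy group on C7, and `N#C[C:8]#[C:3]C#N` carries a cyano group on each of its two alkyne carbons, C8 and C3; the whole reaction reads `CO[C:7]1=[CH:9][CH:1]=[CH:2]C1.N#C[C:8]#[C:3]C#N>>CO[C@:7]12C[C@H:2]([CH:1]=[CH:9]1)[C:3](C#N)=[C:8]2C#N`. As drawn, from left to right, this step is a Diels-Alder reaction with an alkyne as the dienophile.

The first molecule is a five-membered carbon ring. Its diene runs through C7, C9, C1 and C2, with double bonds at C7-C9 and C1-C2 and the single bond C9-C1 between them. One unlabelled methylene closes the ring between C7 and C2. The two ends of the diene differ as drawn: C7 bears the methoxy group and no hydrogen, while C2 bears one hydrogen and no substituent. C9 and C1 each bear one hydrogen. The second molecule consists of the triple bond C8-C3 and its two cyano groups, and neither alkyne carbon bears hydrogen.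

Two bonds form: C7-C8 joins the methoxy-bearing end of the diene to the alkyne, and C2-C3 joins the other end of the diene to the alkyne. Four bonds change order. C7-C9 drops to a single bond, C1-C2 drops to a single bond, C9-C1 rises to a double bond, and C8-C3 goes from a triple to a double bond. At the saddle point the reacting atoms C7, C8, C3, C2, C1 and C9 form a ring of six atoms.

The product is bicyclic, with the methylene as a bridge between C7 and C2. C7 keeps its methoxy group and now bears C8, and C2 keeps its hydrogen and now bears C3. C8 and C3 each keep a cyano group.

The geometries come from B3LYP-D3(BJ)/def2-SVP; the barriers, electronic energies in the gas phase, count from the separated molecules. This step's barrier is 11.7 kcal/mol at B3LYP/def2-SVP and 2.2 kcal/mol at B3LYP-D3(BJ)/def2-SVP: it moves by -9.5 kcal/mol. Among the 78 steps of its class computed alike the median move is -8.5 kcal/mol; between -9.8 kcal/mol and -7.3 kcal/mol lie eight of ten: this step lies inside that span. Add the class's median to a barrier at B3LYP/def2-SVP: in eight of ten or more of these steps the sum lay within 1.3 kcal/mol of the barrier at B3LYP-D3(BJ)/def2-SVP; on a next step of the class allow for as much. On this step itself 11.7 kcal/mol with the median added gives 3.2 kcal/mol, 1.0 kcal/mol from the 2.2 kcal/mol at B3LYP-D3(BJ)/def2-SVP: within that allowance; taken as it is, the barrier at B3LYP/def2-SVP misses that at B3LYP-D3(BJ)/def2-SVP by 9.5 kcal/mol; this step is itself among the 78 steps counted.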